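The two reactants are `[CH:6]#[N+:2][CH2-:5]` and `[CH2:7]=[C:9](C)C(C)=O`, and partner A is `[CH:6]#[N+:2][CH2-:5]`, which bears N2, C5 and C6, and partner B is `[CH2:7]=[C:9](C)C(C)=O`, which bears C7 and C9. In partner A the nitrogen N2 stands between a terminal methine carbon, C6, and a methylene carbon, C5, which is drawn with the negative formal charge, while N2 is drawn with the positive one. In partner B the double bond joins an unsubstituted methylene carbon, C7, to C9, which carries a methyl group and an acetyl group. The product `CC(=O)[C@@:9]1(C)[CH2:7][CH:6]=[N:2][CH2:5]1` is a five-membered ring. To close it, C6-C7 forms and C5-C9 forms, C7-C9 drops to a single bond, N2-C6 drops from a triple to a double bond, and C9 ends up bonded to four carbon atoms.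

From the structures the forecaster expected both new bonds to be made in one transition state, though unevenly. The forecaster reasoned that the ylide should be the nucleophile and, probably mistakenly, that its donor character should be greatest at C5; the more nucleophilic end of this nitrile ylide is usually taken to be C6. It reasoned that the acceptor character of the enone should be concentrated at C7, the carbon beta to the carbonyl group. On that premise about the ylide, joining C5 to C9 was thought to be the electronically mismatched pairing. The approach to a carbon flanked by two substituents was also expected to be difficult. The forecaster concluded that the barrier should exceed that of an ideal addition of this kind, and that the cost of uniting two molecules should add to it. The bond to the open methylene carbon was expected to be the tighter and more developed contact.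

How close have the partners come at the saddle point, where the acetyl carbonyl group is s-trans to the reacting double bond beside it? In the optimised structure, C5-C9 at the transition state, 2.64 Å, is longer than C6-C7, 2.31 Å. For the first contact, the blind forecast of 2.25 Å for C6-C7 at the transition state came out 0.06 Å too short, which counts as a hit. The forecast of 2.45 Å for C5-C9 came out 0.19 Å too short. How much bonding do these distances carry? Here charges are IAO charges and bond orders are Wiberg bond orders in the IAO basis, at B3LYP-D3(BJ)/def2-SVP. The analysis assigns a bond order of 0.29 for C6-C7 at the transition state and a bond order of 0.16 for C5-C9. On the question of progress, the blind forecast that C6-C7 would be further along than C5-C9 at the transition state has the numbers leaning in its favour: they put C6-C7 ahead, though not by enough on every measure for a firm call. Between reactants and product, the transition state is early, and the path has a single stage.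

Which partner gives electrons? By the fragment charges, partner A has given up 0.17 e of charge at the transition state.

How high is the climb? For the energies, what follows is free energy (harmonic, 1 M) at M06-2X/def2-TZVP on geometries from B3LYP-D3(BJ)/def2-SVP in the gas phase wherever nothing else is named, with each barrier counted from the separated molecules. The calculation finds a 14.1 kcal/mol barrier in free energy (harmonic, 1 M) above the separated molecules at M06-2X/def2-TZVP//B3LYP-D3(BJ)/def2-SVP in the gas phase. The blind forecast of 17.0 kcal/mol for the barrier in free energy (harmonic, 1 M) above the separated molecules at M06-2X/def2-TZVP//B3LYP-D3(BJ)/def2-SVP in the gas phase came out 2.9 kcal/mol too high. The step ends with a -53.1 kcal/mol reaction energy in free energy (harmonic, 1 M) between the separate, relaxed molecules of the two sides at M06-2X/def2-TZVP//B3LYP-D3(BJ)/def2-SVP in the gas phase.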